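`Br[c:9]1[cH:6][cH:2]o[cH:5]1.CO/[CH:8]=[CH:7]/C#N>>CO[C@@H:8]1[C@@H:5]2O[C@@H:2]([CH:6]=[C:9]2Br)[C@H:7]1C#N`

`CO[c:9]1[cH:6][cH:2]o[cH:5]1.CO/[CH:8]=[CH:7]/C#N>>CO[C:9]1=[CH:6][C@H:2]2O[C@@H:5]1[C@H:8](OC)[C@H:7]2C#N`

As drawn, from left to right, either reaction is a Diels-Alder reaction.

The single change between the two: C9 of the furan carries a bromine atom in the bromo member and a methoxy group in the methoxy member. Everything else is shared. The furan ring is the diene in both, with C2 and C5 as its ends, one on each side of the ring oxygen, and C6 and C9 as its inner carbons; C6 is bonded to C2, and C9 to C5. The partner is one and the same alkene, with a cyano group on C7 and a methoxy group on C8, drawn trans. Note to self: that second methoxy group belongs to both members, so keep it apart from the one on C9.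

Two bonds form, C2-C7 and C5-C8. Nothing breaks outright as drawn: C2-C6, C9-C5 and C7-C8 each drop to a single bond, and C6-C9 rises to a double bond. The varied group sits next to a reacting end: C9 is bonded to C5, which gains a bond, and C9 itself gains none. Each product is bicyclic, a six-membered carbon ring of C2, C6, C9, C5, C8 and C7, with the old furan oxygen bridging C2 and C5. The bromine atom or methoxy group stays on C9, now an alkene carbon.

Either member's barrier starts from the separated molecules; two barriers that lie 1.0 kcal/mol or less apart count as too close to call; every barrier below is an electronic energy in the gas phase; both levels are asked on one set of geometries, optimised at B3LYP-D3(BJ)/def2-SVP. Each member's transition state is the endo one; the exo paths are not compared here.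

At B3LYP-D3(BJ)/def2-SVP, the bromo member has a barrier of 22.9 kcal/mol and the methoxy member one of 17.7 kcal/mol; the gap is 5.2 kcal/mol, and the lower barrier is the methoxy member's.

For the bromo member the barrier at ωB97M-V/def2-TZVP is 26.4 kcal/mol, for the methoxy member it is 21.8 kcal/mol: the methoxy member has the lower one, by 4.6 kcal/mol.

The change from B3LYP-D3(BJ)/def2-SVP to ωB97M-V/def2-TZVP moves the bromo member's barrier by +3.5 kcal/mol and the methoxy member's by +4.1 kcal/mol; with its sign, as the methoxy member's barrier less the bromo member's, the gap reads -5.2 kcal/mol and then -4.6 kcal/mol: a move of 0.6 kcal/mol.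

Among 3,504 counted pairs that 3,747 reactions of the class form, 6.8 kcal/mol is the median size of a barrier's move and 0.4 kcal/mol that of a gap's; eight of ten gaps move by 0.8 kcal/mol or less; counted over the 2,050 pairs whose gap is called at B3LYP-D3(BJ)/def2-SVP: the same order at ωB97M-V/def2-TZVP in 1,708, the other order in 3, too close to call in 339; this pair is among those counted.

With a further pair of the class in view, the gap at ωB97M-V/def2-TZVP is estimated as the gap at B3LYP-D3(BJ)/def2-SVP, plus or minus 0.8 kcal/mol in eight cases of ten; against a gap's 0.4 kcal/mol, a barrier's own median move is 6.8 kcal/mol: twice as much or more; none of these numbers says how accurate either level is.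

Worked on this pair: a move of 0.6 kcal/mol, within the 0.8 kcal/mol that eight of ten keep; the methoxy member has the lower barrier at B3LYP-D3(BJ)/def2-SVP and at ωB97M-V/def2-TZVP alike: the order holds.

How often such an estimate holds was counted on some computed cases of the class; for further cases it may hold less often.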